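Which bonds have to be made and broken in `O=[c:7]1[o:1][n:2][c:6](-[c:4]2ccc(Oc3ccccc3)cc2)[o:9]1>>O=[C:7]=[O:1].c1ccc(Oc2cc[c:4]([N:2]=[C:6]=[O:9])cc2)cc1`? C4-N2 forms, while C4-C6, N2-O1 and C7-O9 break: one new bond and three lost ones in a single drawn step. The reactant holds a five-membered ring of two carbons, two oxygens and one nitrogen, with a carbonyl oxygen outside the ring on one carbon and, on the other carbon, an aryl ring that carries a phenoxy group. C7 and O1 leave with the carbonyl oxygen as carbon dioxide, and N2, C6 and O9 stay with the aryl ring. C6-O9 rises to a double bond in the product that keeps the aryl ring, and O1-C7 rises to a double bond in the carbon dioxide.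

As drawn, from left to right, this step is a loss of carbon dioxide from a dioxazolone to an isocyanate (the Lossen type).

The drawing says which atoms change partners, and it gives no height. How high is the saddle point, and how far does that number differ from one level of theory to the next? The saddle point and the minima on both sides were optimised at B3LYP-D3(BJ)/def2-SVP in gas phase, and every other level here is a single point on those structures. What does each of them do to the barrier, and what value does each give for the reaction energy?

One convention has to stand ahead of every energy: barriers are counted from the reactant at its lowest located minimum; unless something else is named they are given in electronic energy, in the gas phase, at B3LYP-D3(BJ)/def2-SVP.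

Take the two levels that keep the basis set of the optimisation and exchange the functional. For the first of them, going from B3LYP-D3(BJ)/def2-SVP to PBE0-D3(BJ)/def2-SVP//B3LYP-D3(BJ)/def2-SVP, in electronic energy in the gas phase, raises the barrier, counted from the reactant at its lowest located minimum, by 7.2 kcal/mol. For the second, going from B3LYP-D3(BJ)/def2-SVP to ωB97X-D/def2-SVP//B3LYP-D3(BJ)/def2-SVP, in electronic energy in the gas phase, raises the barrier, counted from the reactant at its lowest located minimum, by 7.4 kcal/mol. What of the two levels that differ in basis set as well? Here, going from B3LYP-D3(BJ)/def2-SVP to M06-2X/6-31G(d)//B3LYP-D3(BJ)/def2-SVP, in electronic energy in the gas phase, raises the barrier, counted from the reactant at its lowest located minimum, by 10.7 kcal/mol. In the remaining case, going from B3LYP-D3(BJ)/def2-SVP to ωB97M-V/def2-TZVP//B3LYP-D3(BJ)/def2-SVP, in electronic energy in the gas phase, raises the barrier, counted from the reactant at its lowest located minimum, by 3.2 kcal/mol.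

Shifts are differences, and a sceptic still wants the heights themselves. The structures of the optimisation carry a 41.5 kcal/mol barrier in electronic energy above the reactant at its lowest located minimum at B3LYP-D3(BJ)/def2-SVP in the gas phase. In the order of the shifts, next comes a 48.7 kcal/mol barrier in electronic energy above the reactant at its lowest located minimum at PBE0-D3(BJ)/def2-SVP//B3LYP-D3(BJ)/def2-SVP in the gas phase. Then stands a 48.9 kcal/mol barrier in electronic energy above the reactant at its lowest located minimum at ωB97X-D/def2-SVP//B3LYP-D3(BJ)/def2-SVP in the gas phase. The third entry is a 52.2 kcal/mol barrier in electronic energy above the reactant at its lowest located minimum at M06-2X/6-31G(d)//B3LYP-D3(BJ)/def2-SVP in the gas phase. The list closes with a 44.7 kcal/mol barrier in electronic energy above the reactant at its lowest located minimum at ωB97M-V/def2-TZVP//B3LYP-D3(BJ)/def2-SVP in the gas phase.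

One question remains open: what separates the two ends of the step? The balance opens with a -39.4 kcal/mol reaction energy in electronic energy between the separate, relaxed molecules of the two sides at B3LYP-D3(BJ)/def2-SVP in the gas phase. Beside it stands a -34.1 kcal/mol reaction energy in electronic energy between the separate, relaxed molecules of the two sides at PBE0-D3(BJ)/def2-SVP//B3LYP-D3(BJ)/def2-SVP in the gas phase. The next entry is a -38.3 kcal/mol reaction energy in electronic energy between the separate, relaxed molecules of the two sides at ωB97X-D/def2-SVP//B3LYP-D3(BJ)/def2-SVP in the gas phase. Then comes a -30.8 kcal/mol reaction energy in electronic energy between the separate, relaxed molecules of the two sides at M06-2X/6-31G(d)//B3LYP-D3(BJ)/def2-SVP in the gas phase. The final entry is a -36.2 kcal/mol reaction energy in electronic energy between the separate, relaxed molecules of the two sides at ωB97M-V/def2-TZVP//B3LYP-D3(BJ)/def2-SVP in the gas phase.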